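Which groups sit on the reacting atoms of this reaction, `C[C:1](C)(C)[C:6](N)(N)[NH:8][CH3:9]>>N[C-:6](N)[NH+:8]=[CH2:9].C[CH:1](C)C`? The class of this step gathers steps that start from one molecule, drawn from two public data sets and recomputed at one level, in each of which, as here, a carbon-hydrogen bond forms, a carbon-carbon bond breaks, a carbon-hydrogen bond breaks and a carbon-nitrogen single bond becomes a double bond. In the steps of one class the same bonds change and the same ones share an atom; the members have at most 10 non-hydrogen atoms.

The reactant, `[CH3:9][NH:8][C:6](N)(N)[C:1](C)(C)C`, is one neutral molecule built round C6. This carbon carries four single bonds: two to amino groups, one to N8 and one to C1. C1 is the central carbon of a tert-butyl group and bears three methyl groups. N8 bears one hydrogen and the methyl carbon C9, and H9 is one of the three hydrogens on C9.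

How are the two carbons that exchange the hydrogen placed in the drawing? Two atoms, C6 and N8, stand between C1 and C9 in the chain of the reactant.

Which bonds change between these atoms? C6-C1 breaks. C9-H9 breaks. C1-H9 forms, and its hydrogen comes from the methyl carbon on N8.

What does the step give? It gives two molecules. The tert-butyl fragment with the former H9 on C1 is isobutane, `CC(C)C`. The other product, `[CH2:9]=[NH+:8][C-:6](N)N`, is drawn with a double bond between N8 and the methylene carbon C9, a formal positive charge on N8 and a formal negative charge on C6, which now bears only its two amino groups and N8.

One level throughout, B3LYP-D3(BJ)/def2-SVP, geometries and harmonic frequencies included; 298.15 K, an ideal gas at 1 atm; in this class one molecule passes through the saddle point; each barrier is taken from the minimum at the reactant end of the path. Three terms lead from the electronic barrier to the free energy of activation: zero-point energy, thermal enthalpy, and minus the temperature times the entropy, each as a change. This step has an electronic barrier of 65.8 kcal/mol; in free energy it stands at 58.0 kcal/mol: a correction of -7.8 kcal/mol. -2.0 kcal/mol is the entropy term by itself: translation and nearly all rotation of the single molecule carry through to the saddle point unchanged. -6.3 kcal/mol is the median correction over 69 of the class's steps, and -7.3 kcal/mol to -4.1 kcal/mol holds four in five of them; the step told here lies under that range. The rule to carry over: electronic barrier less 6.3 kcal/mol gives the barrier in free energy, within 2.2 kcal/mol for at least four in five counted steps. Here: 59.5 kcal/mol with the median correction, 58.0 kcal/mol by the calculation: 1.5 kcal/mol apart, inside the margin; the margin is the longer of that range's two sides from the median, so a step beyond the end nearer the median can still lie inside it. With the geometries unchanged, a better level, ωB97M-V/def2-TZVP, gives this step an electronic barrier of 77.3 kcal/mol.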